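Notes on this step, starting with the groups at the reacting atoms. In `C[N-:8][N+:7]#[C:4]C(F)(F)F`, C4 carries a trifluoromethyl group and N8 carries a methyl group; C4 is triply bonded to N7, and N7 is bonded to N8, with a formal positive charge on N7 and a formal negative charge on N8. In `O=C(C(F)(F)F)[CH:9]=[CH2:2]`, C9 carries one hydrogen and a carbonyl group whose carbon bears a further trifluoromethyl group, while C2 is the methylene end of the double bond C9-C2. The whole step as drawn is `C[N-:8][N+:7]#[C:4]C(F)(F)F.O=C(C(F)(F)F)[CH:9]=[CH2:2]>>C[N:8]1[N:7]=[C:4](C(F)(F)F)[C@H:9](C(=O)C(F)(F)F)[CH2:2]1`. As drawn, from left to right, this step is a 1,3-dipolar cycloaddition of a nitrile imine to an alkene.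

The right-hand side is one molecule, `C[N:8]1[N:7]=[C:4](C(F)(F)F)[C@H:9](C(=O)C(F)(F)F)[CH2:2]1`, and its ring has five atoms: N8, N7, C4, C9 and C2. Two bonds are new there. C4-C9 forms between the carbon with the trifluoromethyl group and the carbon with the carbonyl group. N8-C2 forms between the nitrogen with the methyl group and the methylene end. C9-C2 drops to a single bond. C4-N7, a triple bond on the left, is drawn as a double bond on the right, and it is the one multiple bond in the ring. Neither nitrogen has a formal charge in the product. The trifluoromethyl group on C4 and the carbonyl group on C9 now stand on neighbouring ring atoms, and the methyl group on N8 stands next to the ring methylene C2. C9 is a stereocentre, drawn as one configuration, with a hydrogen, the carbonyl carbon, C4 and C2 as its four substituents.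

Reaction energies are differences between the separate, relaxed molecules of the two sides; the energies are electronic, in the gas phase; both levels are run on one set of geometries, from B3LYP-D3(BJ)/def2-SVP. From B3LYP-D3(BJ)/def2-SVP to B3LYP-D3(BJ)/def2-TZVP this step's reaction energy goes from -67.8 kcal/mol to -57.9 kcal/mol: a shift of +9.9 kcal/mol. Over 323 counted steps of this class, the median shift is +6.8 kcal/mol and eight of ten fall between +5.8 kcal/mol and +9.1 kcal/mol; among those counted, this step lies over that span. For a further step in this class, add 6.8 kcal/mol to its reaction energy at B3LYP-D3(BJ)/def2-SVP to estimate the one at B3LYP-D3(BJ)/def2-TZVP, with a margin of 2.3 kcal/mol (how far that span reaches from its median); what the margin covers is the shift's spread among the counted steps, not the error of either level. This step by the rule: -67.8 kcal/mol plus 6.8 kcal/mol comes to -61.0 kcal/mol, where B3LYP-D3(BJ)/def2-TZVP gives -57.9 kcal/mol, 3.1 kcal/mol away, outside the margin. On the same geometries the more reliable ωB97M-V/def2-TZVP gives this step a reaction energy of -70.5 kcal/mol.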